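Student: When this alpha-oxoketene meets this alkyne, which bonds change, and how high is the barrier?

Tutor: Start with the groups that the drawing puts on the reacting atoms: `C[C:4](=[O:7])[C:9](c1ccccn1)=[C:6]=[O:8].C[C:5]#[C:10]C>>C[c:4]1[o:7][c:5](C)[c:10](C)[c:6](=[O:8])[c:9]1-c1ccccn1`. The step drawn here, read from left to right, is a [4+2] cycloaddition of an alpha-oxoketene with an alkyne to a 4H-pyran-4-one. In the first molecule, C4 carries a methyl group and a double bond to O7: an acetyl group. C4 is joined by a single bond to C9. C9 carries a pyridine ring, attached through the ring carbon next to the ring nitrogen, and C9 is double-bonded to C6. C6 is double-bonded in turn to O8, and the three atoms C9, C6 and O8 make up the ketene unit. Read along the chain, O7, C4, C9 and C6 are four atoms in a row, with a double bond at each end and a single bond in the middle. The second molecule is symmetrical as drawn: C5 and C10 are joined by a triple bond, and each carries one methyl group.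

Two bonds form between the molecules. O7-C5 forms at one end of the chain, and C6-C10 forms at the other. In the same step, O7-C4 drops to a single bond, C9-C6 drops to a single bond, and C4-C9 rises to a double bond. C5-C10 drops from a triple to a double bond. Every atom of both molecules stays in the product, and the pyridine ring is the same on both sides of the arrow.

The product has one new six-membered ring, made of one oxygen and five carbons. In it, O7 links C4 and C5. C4, C5 and C10 each keep their methyl group, C9 keeps the pyridine ring, and C6 bears O8 as a carbonyl oxygen.

Both barriers count from the separated molecules, at B3LYP-D3(BJ)/def2-SVP, with geometries and harmonic frequencies of that level, as ideal gases at 298.15 K and 1 atm each; in this class two molecules meet at the saddle point. A Gibbs free energy of activation adds to the electronic barrier the changes in zero-point energy, thermal enthalpy and, times minus the temperature, entropy. The barrier goes from 17.7 kcal/mol in electronic energy to 31.2 kcal/mol in free energy: by +13.5 kcal/mol. The entropy term alone comes to +13.3 kcal/mol: at the saddle point two molecules move as one unit, and free motion has turned into vibration. 239 reactions counted for the class: a median correction of +12.7 kcal/mol, four in five between +11.4 kcal/mol and +13.9 kcal/mol; here it lies inside that range. For a further reaction of the class: its electronic barrier plus 12.7 kcal/mol, margin 1.3 kcal/mol: enough in at least four of five counted reactions. Here: 30.4 kcal/mol by the sum, 31.2 kcal/mol by the calculation: 0.8 kcal/mol apart, inside the margin.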